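`[NH:9]=[NH:3].CC(=O)c1ccc([C:5]#[CH:8])cc1`

Two bonds have to be made, H9-C8 and H3-C5, and two have to be broken, H9-N9 and N3-H3: each hydrogen of diimide, `[NH:9]=[NH:3]`, moves off its nitrogen and onto a carbon of the alkyne in `CC(=O)c1ccc([C:5]#[CH:8])cc1`. N9-N3, drawn as a double bond in diimide, is a triple bond in the dinitrogen that comes off, `[N:9]#[N:3]`. C8-C5, drawn as a triple bond in the alkyne, drops to a double bond in the product, `CC(=O)c1ccc([CH:5]=[CH2:8])cc1`. All of these changes belong to one reaction step.

Diimide is as small as a reagent gets: two nitrogen atoms joined to each other, with one hydrogen on each. H9 stands on N9 and H3 stands on N3.

The other partner is built on a six-membered benzene ring with two substituents, para to each other. One is an acetyl group, a ketone carbonyl that carries a methyl group. The other is the ethynyl group. C5 is the inner alkyne carbon, bonded directly to the ring. C8 is the outer alkyne carbon, and it carries one hydrogen as drawn. The two ends of the alkyne therefore differ: the ring stands on C5 and a hydrogen stands on C8. The acetyl group is attached to the ring carbon opposite the one that bears C5.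

In the product, C5 carries the ring and the former H3. C8 carries the former H9 beside the hydrogen it already had, which makes it a methylene end. The ring stays on C5, and the acetyl group keeps its place para to the new vinyl group, with its carbonyl as drawn in the alkyne. N9 and N3 leave the organic part behind as one small molecule of dinitrogen.

For this reaction's class there is a card, counted over 43 reactions that we computed ourselves; as drawn, each is a diimide reduction of an alkyne, and each has a path that joins its two ends; all of them pair diimide in its cis form with ethyne or another terminal alkyne. Energies are electronic energies at ωB97M-V/def2-TZVP//B3LYP-D3(BJ)/def2-SVP in the gas phase; a barrier counts from the separated molecules. From 2.1 kcal/mol to 3.9 kcal/mol run the middle eight tenths of the card's barriers; the median of all is 3.4 kcal/mol. With each member left out in turn, the median of the others misses its barrier by 0.6 kcal/mol on the mean and comes within two kcal/mol for 95% of them. For this reaction the estimate, the median of the other members, is 3.4 kcal/mol. Computed for this reaction itself, the barrier is 4.2 kcal/mol. That lies over the upper end of the span of the card's middle eight tenths. The estimate is 0.8 kcal/mol too low; this miss is about as large as the card's mean error, 0.6 kcal/mol. At the saddle point, for H9-C8 eight of ten of the card's reactions have 1.67 Å to 1.75 Å, the card estimates 1.72 Å, and the calculation gives 1.62 Å; for H3-C5 eight of ten of the card's reactions have 1.72 Å to 1.78 Å, the card estimates 1.75 Å, and the calculation gives 1.78 Å; for H9-N9 eight of ten of the card's reactions have 1.11 Å to 1.13 Å, the card estimates 1.11 Å, and the calculation gives 1.14 Å; for N3-H3 eight of ten of the card's reactions have 1.10 Å to 1.11 Å, the card estimates 1.11 Å, and the calculation gives 1.10 Å. As judged by how far its bonds have changed, the saddle point is early.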